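`C[C:2](=[CH:1][CH-:6][N+:7](c1ccco1)=[CH2:3])[CH3:10]>>C[C:2](/[CH:1]=[CH:6]\[N:7](c1ccco1)[CH3:3])=[CH2:10]`

`C[C:2](=[CH:1][CH-:6][N+:7](c1ccc([N+](=O)[O-])cc1)=[CH2:3])[CH3:10]>>C[C:2](/[CH:1]=[CH:6]\[N:7](c1ccc([N+](=O)[O-])cc1)[CH3:3])=[CH2:10]`

Each of the two reactions drawn here, read from left to right, is a [1,6] shift of hydrogen from a methyl group, cis to the dipole on the far carbon of the vinyl group, to the methylene end of a vinyl azomethine ylide, giving an N-methyl-1-aminodiene.

One change separates the two drawings: N7 carries a 2-furyl group in the 2-furyl member and a 4-nitrophenyl group in the 4-nitrophenyl member. The furyl ring is a five-membered ring with one oxygen, bonded through the carbon next to that oxygen. The nitrophenyl ring is a six-membered carbon ring with the nitro group opposite the point of attachment.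

The rest of each reactant is the same. N7 has a formal positive charge and a double bond to the methylene carbon C3. Its single bond goes to C6, which has the formal negative charge. C6 is joined to C1, C1 is double-bonded to C2, and C2 carries two methyl groups. One of these is C10, which holds H10.

In both reactions H10-C10 breaks and H10-C3 forms. Along the chain, C10-C2 rises to a double bond, C2-C1 drops to a single bond, C1-C6 rises to a double bond, and N7-C3 drops to a single bond.

The changed group sits directly on N7, next to C3, the carbon that receives H10. No bond inside either ring forms or breaks.

Both products are neutral. N7 ends up as an amine nitrogen bearing its ring, C6 and a methyl group made of C3 and the former H10. The chain C6, C1, C2, C10 is now the diene, with the other methyl group still on C2.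

One set of geometries, from B3LYP-D3(BJ)/def2-SVP, serves both levels; either member's barrier starts from the reactant at its lowest located minimum; every barrier below is an electronic energy in the gas phase; at 1.0 kcal/mol or less a gap counts as too close to call.

The 2-furyl member's barrier stands at 6.3 kcal/mol and the 4-nitrophenyl member's at 4.9 kcal/mol at B3LYP/def2-SVP; the 4-nitrophenyl member's is the lower by 1.4 kcal/mol.

At B3LYP-D3(BJ)/def2-SVP the barrier is 4.3 kcal/mol for the 2-furyl member and 3.6 kcal/mol for the 4-nitrophenyl member: 0.7 kcal/mol apart, and so too close to call.

Set against B3LYP/def2-SVP, B3LYP-D3(BJ)/def2-SVP moves the 2-furyl member's barrier by -2.0 kcal/mol and the 4-nitrophenyl member's by -1.3 kcal/mol; with its sign, as the 4-nitrophenyl member's barrier less the 2-furyl member's, the gap reads -1.4 kcal/mol and then -0.7 kcal/mol: a move of 0.7 kcal/mol.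

Taking the counted pairs of the class together, 58 pairs of 63 reactions, barriers move by 1.3 kcal/mol in the median, gaps by 0.3 kcal/mol, each taken without its sign; in eight of ten pairs the gap moves by 1.0 kcal/mol at most; 35 of the pairs have a gap that is called at B3LYP/def2-SVP: at B3LYP-D3(BJ)/def2-SVP the order is kept in 30 of these, turned round in none and too close to call in 5; this pair is one of those counted.

Should a further pair of this class come up, take the gap at B3LYP/def2-SVP as the estimate of the gap at B3LYP-D3(BJ)/def2-SVP, usually to within 1.0 kcal/mol; a barrier by itself moves by 1.3 kcal/mol in the median, at least twice as far as a gap (0.3 kcal/mol); what is counted is what the change of level does to a pair's gap, not the error of either level.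

Here the gap moves by 0.7 kcal/mol, which is within the allowance of 1.0 kcal/mol; the 4-nitrophenyl member has the lower barrier at B3LYP/def2-SVP; at B3LYP-D3(BJ)/def2-SVP the two are too close to call.

How often such an estimate holds was counted on some computed cases of the class; for further cases it may hold less often.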